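In `[CH:3]#[N+:8][CH2-:9].N#CC[N:4]=[CH2:5]>>N#CC[N:4]1[CH2:9][N:8]=[CH:3][CH2:5]1`, a cyanomethyl group stands on N4 of the imine, and the other reacting atom of that molecule, C5, is a methylene end with two hydrogens. As drawn, from left to right, this step is a 1,3-dipolar cycloaddition of a nitrile ylide to an imine. The nitrile ylide is a chain of three heavy atoms, with a positive formal charge on its central nitrogen, N8, and a negative formal charge on its methylene carbon, C9. Its other end, C3, is a terminal carbon with one hydrogen. The imine is neutral, with a double bond between N4 and C5. The product is one neutral molecule containing a five-membered ring of two nitrogens and three carbons. Two bonds form: C3-C5 joins the terminal carbon of the ylide to the methylene end of the imine, and C9-N4 joins the methylene carbon of the ylide to the imine nitrogen. No bond breaks as drawn. C5-N4 drops to a single bond. The triple bond between the terminal carbon and the central nitrogen of the ylide is a double bond in the product, and the product carries no formal charges. The level is B3LYP-D3(BJ)/def2-SVP in the gas phase, for geometries and harmonic frequencies too; for both reaction energies the reactant side's energy is taken off the product side's: a difference between the separate, relaxed molecules of the two sides; throughout this class two molecules become one; 298.15 K, every species an ideal gas at 1 atm. This step's reaction energy: -64.2 kcal/mol in electronic energy, -45.5 kcal/mol in free energy; the correction is +18.7 kcal/mol. The entropy term alone comes to +13.9 kcal/mol: the product is one molecule where two moved and turned freely, and that motion is now vibration; the remaining +4.8 kcal/mol of the correction comes from zero-point energy and thermal enthalpy. For the 22,021 computed steps of whatever class in which two molecules become one, the largest with 28 non-hydrogen atoms, +18.1 kcal/mol is the median correction, and from +16.1 kcal/mol to +19.7 kcal/mol lie four in five; where no class is known, add 18.1 kcal/mol to the electronic reaction energy and keep a margin of 2.0 kcal/mol. That margin comes from the classes counted, most of them cycloadditions, and does not hold for every class: many steps that join two molecules add only about 15 kcal/mol. +19.3 kcal/mol is the median correction of 45 counted steps of this one class; four in five of them lie from +18.7 kcal/mol to +20.1 kcal/mol; this step's own correction lies at the lower end of that range. With the class known, add 19.3 kcal/mol to a further step's electronic reaction energy to get the one in free energy, with a margin of 0.8 kcal/mol, as far as that range reaches from the median; both margins are on the correction between the two kinds of energy, neither on the level's own error. On this step the coarser rule gives -46.1 kcal/mol against -45.5 kcal/mol computed: 0.6 kcal/mol apart, inside the coarser rule's margin of 2.0 kcal/mol. By the class's rule the estimate is -64.2 kcal/mol plus 19.3 kcal/mol, or -44.9 kcal/mol: a gap of 0.6 kcal/mol to the computed -45.5 kcal/mol, inside that rule's margin of 0.8 kcal/mol; the two estimates are equally close.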